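We begin at the reactant end of the path, where every bond stands as drawn on the left of `C[C:8](CC1CCCC1)([CH3:5])[N+:3](=[O:4])[O-:6]>>C[C:8](CC1CCCC1)=[CH2:5].[N:3](=[O:4])[OH:6]`. Let us take the left side slowly. C8 carries four groups: a methyl group, the methyl group that holds C5, a cyclopentylmethyl group and the nitro group, bonded through N3. The two oxygens on N3 are O4 and O6; as drawn, N3 bears the formal positive charge and O6 the formal negative one. C5 has three hydrogens, and we mark one of them as H5. On the right we find two molecules: an alkene, with C5 and C8 joined by a double bond, and nitrous acid, with the former H5 now on O6.

As drawn, from left to right, this step is a five-centre loss of nitrous acid from a nitroalkane.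

We can do the bookkeeping from the two sides alone. H5-O6 forms, H5-C5 breaks and C8-N3 breaks, which makes one new bond and two lost ones. C5-C8 rises to a double bond. The structures tell us which bonds change, and for the rest we turn to the calculation. Here the level is B3LYP-D3(BJ)/def2-SVP in the gas phase, energies are told in electronic energy and a barrier is measured from the minimum at the reactant end of the path, save where something else is named. The bond orders are of Wiberg's kind, in the IAO basis.

Let us put a finger on C8-N3 and on the two bonds of H5. At 26% of the stretch of the path in which the bonds change, the electronic energy at B3LYP-D3(BJ)/def2-SVP in the gas phase is 16.2 kcal/mol above the minimum at the reactant end of the path, with H5-O6 at 1.99 Å (bond order 0.04), H5-C5 at 1.10 Å (0.90), C8-N3 at 1.90 Å (0.60).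

Do the two bonds at H5 change one after the other, or together? Along the path H5-C5 and H5-O6 change together. At what point of the stretch does C8-N3 reach half of its change? C8-N3 reaches half of its change at 60% of the stretch of the path in which the bonds change.

Where does the transition state lie? The transition state is reached at 80% of that stretch. How far have the three forming and breaking bonds come at that saddle point? Early or late is judged here by the bond orders: on average the three forming and breaking bonds have come 63% of their way at the transition state (early under 40%, late over 60%), which makes it late; the place on the way, in per cent of the stretch, is a second measure. And how high is it? The calculation finds a 40.9 kcal/mol barrier above the minimum at the reactant end of the path, in electronic energy at B3LYP-D3(BJ)/def2-SVP in the gas phase. Beside it stands a 43.3 kcal/mol barrier above the minimum at the reactant end of the path, in electronic energy at ωB97M-V/def2-TZVP//B3LYP-D3(BJ)/def2-SVP in the gas phase.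

We now look once more at the same three bonds, H5-O6, H5-C5 and C8-N3, on the far side of the saddle point. At 99% of the stretch of the path in which the bonds change, the electronic energy at B3LYP-D3(BJ)/def2-SVP in the gas phase is 30.5 kcal/mol above the minimum at the reactant end of the path, with H5-O6 at 1.00 Å (bond order 0.74), H5-C5 at 1.81 Å (0.09), C8-N3 at 2.41 Å (0.04).

The path goes on beyond the point at 99% of that stretch: the energy there is still 11.9 kcal/mol above the minimum at the product end of the path. The calculation gives an 18.6 kcal/mol reaction energy between the minima at the two ends of the path, in electronic energy at B3LYP-D3(BJ)/def2-SVP in the gas phase.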